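Let me start with what is drawn. `CC[C:4]#[N+:7][CH2-:6]` has an ethyl group on C4. C4 is triply bonded to N7, which bears the plus charge, and N7 is bonded to C6, a methylene end with the minus charge. Now the other molecule: `C[C:8](C=O)=[CH2:1]`. C8 carries a methyl group and an aldehyde group, and it is double bonded to C1, a methylene end with no group on it. So each molecule has one end with a group on it and one end without. That is the whole fork. I need two new bonds, one from C4 and one from C6, and I can pair the ends in two ways.

Pairing one, the substituted carbon at substituted carbon path: `CC[C:4]#[N+:7][CH2-:6].C[C:8](C=O)=[CH2:1]>>CC[C:4]1=[N:7][CH2:6][CH2:1][C@:8]1(C)C=O`. Here C4-C8 forms and C6-C1 forms, C4-N7 drops to a double bond, and C8-C1 drops to a single bond. The two carbons with groups meet each other, and the two methylene ends meet each other.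

Pairing two, the substituted carbon at unsubstituted carbon path: `CC[C:4]#[N+:7][CH2-:6].C[C:8](C=O)=[CH2:1]>>CC[C:4]1=[N:7][CH2:6][C@@:8](C)(C=O)[CH2:1]1`. Here C4-C1 forms and C6-C8 forms, C4-N7 drops to a double bond, and C1-C8 drops to a single bond. C4 with its ethyl group meets the methylene end, and C8 with its two groups meets C6. Either way the product has a five-membered ring and keeps its aldehyde group. I am settled on the fork.

What would the structures alone say? The forecaster reasoned that the empty orbital of the alkene would be concentrated on C1. The forecaster reasoned that the occupied orbital of the other molecule would have its largest lobe on C4. It argued that C4 should then join C1 and that C6 should join C8. The forecaster thought that the ethyl group on C4 would collide with the methyl and aldehyde groups on C8 on the rival path. The forecaster expected that the substituted carbon at unsubstituted carbon path would have the lower barrier.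

Unless the sentence names something else, read every energy as electronic energy at ωB97M-V/def2-TZVP on geometries from B3LYP-D3(BJ)/def2-SVP in the gas phase and every barrier as measured from the separated molecules. On the barriers: the blind forecast that the substituted carbon at unsubstituted carbon path would have the lower barrier does not hold: the barrier in electronic energy above the separated molecules at ωB97M-V/def2-TZVP//B3LYP-D3(BJ)/def2-SVP in the gas phase on the substituted carbon at unsubstituted carbon path, 0.6 kcal/mol, and that on the substituted carbon at substituted carbon path, -0.2 kcal/mol, are about the same.

Now I walk each path to its saddle point. By bond order is meant the Wiberg bond order in the IAO basis, at B3LYP-D3(BJ)/def2-SVP. The transition state is early in both paths. The shape is s-trans on both paths: the oxygen of the carbonyl group on C8 lies on the side of its bond to C8 away from the double bond.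

Pairing one again. I read the two forming bonds, the one between the methylene ends and the one between the carbons with groups. C6-C1 at the transition state of the substituted carbon at substituted carbon path, 2.47 Å, is shorter than C4-C8, 2.58 Å.

Pairing two now. Here the bond from C6 goes to the carbon with the methyl and aldehyde groups. C6-C8 at the transition state of the substituted carbon at unsubstituted carbon path, 2.76 Å, is longer than C4-C1, 2.36 Å.

How far has each saddle point come overall? The two paths are about the same in the mean share of their change in bond order that the two forming bonds have made and the synchronicity, all at the transition state.

Back to the two barriers, side by side. The barrier in electronic energy above the separated molecules at ωB97M-V/def2-TZVP//B3LYP-D3(BJ)/def2-SVP in the gas phase of the substituted carbon at substituted carbon path and that of the substituted carbon at unsubstituted carbon path lie 0.8 kcal/mol apart, which counts as about the same. The substituted carbon at substituted carbon path and the substituted carbon at unsubstituted carbon path lie too close to name a winner.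

Now the far end of each path, the two ring products. The reaction energy in electronic energy between the separate, relaxed molecules of the two sides at ωB97M-V/def2-TZVP//B3LYP-D3(BJ)/def2-SVP in the gas phase on the substituted carbon at substituted carbon path, -74.0 kcal/mol, is higher than that on the substituted carbon at unsubstituted carbon path, -75.1 kcal/mol.

One check remains on the barriers. The barrier in electronic energy above the separated molecules at B3LYP-D3(BJ)/def2-SVP in the gas phase on the substituted carbon at unsubstituted carbon path, -3.1 kcal/mol, and that on the substituted carbon at substituted carbon path, -3.9 kcal/mol, are about the same.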